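The bonds to be made and broken are read from the labelled reaction `C#[C:8][C:5](=O)N[N:4]=[C:2](C)C>>C#[C:8][C:2](C)(C)[N:4]1N[C:5]1=O`. The steps classed with this one are steps that start from one molecule, taken from a public data set and computed anew; they share one pattern of bonds with it: a carbon-carbon bond forms, a carbon-nitrogen bond forms, a carbon-carbon bond breaks and a carbon-nitrogen double bond becomes a single bond. The sorting looks at the changing bonds and at which of them share an atom, at nothing beyond in the molecule; the members hold up to 10 non-hydrogen atoms. C2-C8 and C5-N4 are the two bonds to make, C5-C8 is the bond to break, and C2-N4 drops to a single bond. The reactant is an open-chain acylhydrazone of acetone, with a propynoyl group as its acyl part. C5 is the carbonyl carbon, and it bears the carbonyl oxygen, the alkyne carbon C8 and a nitrogen that carries one hydrogen. That nitrogen is joined to N4, which carries no hydrogen and is double-bonded to C2. C2 bears two methyl groups. C8 is the inner carbon of a terminal alkyne, and the ethynyl group that it heads passes from C5 to C2. At the saddle point the reacting atoms C2, N4, C5 and C8 form a ring of four atoms. The product contains a three-membered ring, made up of C5, N4 and the hydrogen-bearing nitrogen. C5 now bears the carbonyl oxygen and two ring nitrogens. N4 carries C2 as its one substituent outside the ring, and C2 is a saturated carbon bearing N4, the ethynyl group and the two methyl groups. Barriers from the minimum at the reactant end of the path, in electronic energy, in the gas phase, on geometries optimised at B3LYP-D3(BJ)/def2-SVP. -2.3 kcal/mol: by so much this step's barrier moves from B3LYP-D3(BJ)/def2-SVP, 86.8 kcal/mol, to ωB97M-V/def2-TZVP, 84.5 kcal/mol. For that change the class's median is -0.3 kcal/mol over 101 steps computed alike; eight of ten lie between -3.8 kcal/mol and +4.2 kcal/mol; this step lies inside that span. In the median the class hardly moves, by -0.3 kcal/mol: what matters is the allowance; for a next step computed alike expect the barrier at ωB97M-V/def2-TZVP within 4.5 kcal/mol of its barrier at B3LYP-D3(BJ)/def2-SVP plus the class's median: it held in eight of ten or more of these steps. With nothing added this step's barriers at B3LYP-D3(BJ)/def2-SVP and at ωB97M-V/def2-TZVP lie 2.3 kcal/mol apart; the sum with the median, 86.5 kcal/mol, is 2.0 kcal/mol off, within the allowance. The 101 steps counted include this step.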